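`C/[C:5]([C:3](N)=[O:4])=[CH:2]\O`

Question: what does replacing the hydrogen on C5 by a methyl group do to the barrier of the ring closure in which the amide oxygen O4 attacks the enol carbon C2?

Begin with the structures as drawn. The methyl member is `C/[C:5]([C:3](N)=[O:4])=[CH:2]\O` and closes to `C[C:5]1=[C:3](N)[O:4][CH:2]1O`. The hydrogen member is `N[C:3](=[O:4])/[CH:5]=[CH:2]/O` and closes to `N[C:3]1=[CH:5][CH:2](O)[O:4]1`. In both, C2 bears a hydroxyl group, C3 bears the amino group and the carbonyl oxygen O4, and C5 links C2 to C3. The new bond C2-O4 forms. C5-C2 drops to a single bond, C3-C5 rises to a double bond, and C3-O4 drops to a single bond. The reacting atoms form a ring of four atoms at the transition state. The varied group stands on C5, an atom that gains no new bond itself but is next to C2 and a partner in both carbon-carbon bonds that change their order.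

From the structures alone, the forecaster reasoned that the methyl group would press against the hydroxyl group on C2 in the open chain, and that this would be partly relieved on the way to the transition state. It reasoned further that the methyl group should stabilise the double bond developing between C3 and C5. The forecaster thought that extra eclipsing in the small ring would work against closure, but that this penalty should weigh little. The forecaster expected the methyl member to have the lower barrier, by a small margin.

For the energies, barriers are counted from the minimum at the reactant end of the path; unless something else is named they are given in electronic energy, in the gas phase, at ωB97M-V/def2-TZVP//B3LYP-D3(BJ)/def2-SVP. On the order of the two barriers, the blind forecast that the methyl member would have the lower barrier does not hold: the barrier in electronic energy above the minimum at the reactant end of the path at ωB97M-V/def2-TZVP//B3LYP-D3(BJ)/def2-SVP in the gas phase for the hydrogen member, 43.0 kcal/mol, is lower than that for the methyl member, 44.2 kcal/mol. The barrier in electronic energy above the minimum at the reactant end of the path at ωB97M-V/def2-TZVP//B3LYP-D3(BJ)/def2-SVP in the gas phase of the methyl member lies 1.2 kcal/mol above that of the hydrogen member. As for the size of the gap, the blind forecast of 1.5 kcal/mol for the gap by which the methyl member would lie below the other, both barriers taken in electronic energy above the minimum at the reactant end of the path at ωB97M-V/def2-TZVP//B3LYP-D3(BJ)/def2-SVP in the gas phase, came out 2.7 kcal/mol too large.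

Now the transition states. The bond next to the varied group that is newly made is C2-O4. Here bond orders are Wiberg bond orders in the IAO basis, at B3LYP-D3(BJ)/def2-SVP. In the optimised saddle points, the share of its change in bond order that C2-O4 has made at the transition state of the hydrogen member, 55%, and that at the transition state of the methyl member, 54%, are about the same. On the position along the path, the transition state is central in both members.

Where does the step end? The calculation finds that the reaction energy in electronic energy between the minima at the two ends of the path at ωB97M-V/def2-TZVP//B3LYP-D3(BJ)/def2-SVP in the gas phase for the hydrogen member, 33.4 kcal/mol, and that for the methyl member, 33.0 kcal/mol, are about the same.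

The geometry's own level comes at the end. There the methyl member has a barrier of 45.4 kcal/mol in electronic energy above the minimum at the reactant end of the path at B3LYP-D3(BJ)/def2-SVP in the gas phase for the methyl member. The hydrogen member shows a barrier of 44.9 kcal/mol in electronic energy above the minimum at the reactant end of the path at B3LYP-D3(BJ)/def2-SVP in the gas phase for the hydrogen member.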